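`N#Cc1cccc([C@:8]23O[C@H:1]([CH:3]=[CH:6]2)[C:2](C(F)(F)F)=[C:5]3C(F)(F)F)c1`

Start at the bridgeheads. C8 carries an aryl ring, a benzene ring with a cyano group meta to C8, and it is bonded to the bridging oxygen, to C6 and to C5. C1, the other bridgehead, carries a hydrogen and is bonded to the same oxygen, to C3 and to C2. C2 and C5 are joined by a double bond, and each of them bears a trifluoromethyl group. C3 and C6 are also joined by a double bond, with a hydrogen on each. Counting round the carbons gives a six-membered ring, C8, C6, C3, C1, C2, C5, and the oxygen bridge across it closes two five-membered rings.

Here is the step as drawn: `N#Cc1cccc([C@:8]23O[C@H:1]([CH:3]=[CH:6]2)[C:2](C(F)(F)F)=[C:5]3C(F)(F)F)c1>>N#Cc1cccc(-[c:8]2o[cH:1][cH:3][cH:6]2)c1.FC(F)(F)[C:2]#[C:5]C(F)(F)F`.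

Now read the two sides against each other. On the right stand a furan with the aryl ring on C8 and an alkyne with the two trifluoromethyl groups at its ends. C8-C5 breaks and C1-C2 breaks, so the unit of C2 and C5 leaves as a separate molecule. The oxygen keeps its bonds to C8 and C1 and becomes the ring oxygen of the furan. What remains is a five-membered ring of C8, C6, C3, C1 and that oxygen. In this ring, C8-C6 rises to a double bond, C3-C1 rises to a double bond, and C6-C3 drops to a single bond. In the departing unit, C2-C5 rises to a triple bond. Read backwards, the drawing is a Diels-Alder addition of the alkyne across C8 and C1 of the furan. Note for later: no bond of the aryl ring or the cyano group changes, and none of their atoms carries a label.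

No structure was relaxed in a solvent: each number there rests on single points at the gas-phase geometries and is set against the gas phase; energies are electronic, at B3LYP-D3(BJ)/def2-SVP, the barrier counted from the minimum at the reactant end of the path; 0.5 kcal/mol or less counts as about the same. For this step the calculation finds a barrier of 28.5 kcal/mol in the gas phase. Acetonitrile lowers the barrier by 0.1 kcal/mol in the conductor-like model and raises it by 0.3 kcal/mol in SMD: both count as about the same as in the gas phase. Toluene leaves the barrier unchanged to the tenth of a kcal/mol in the conductor-like model and raises it by 0.2 kcal/mol in SMD: both count as about the same as in the gas phase. Acetonitrile and toluene leave the barrier about where the other does, 0.1 kcal/mol apart, both in the conductor-like model. Charges are IAO charges. The labelled atoms are the bridgeheads C8 and C1, the trifluoromethyl-bearing carbons C2 and C5, and the ring carbons C3 and C6; at them C8-C5 and C1-C2 break, C8-C6 and C3-C1 rise to double bonds, C2-C5 rises to a triple bond, and C6-C3 drops to a single bond. Signs aside, the labelled atoms bear 0.11 e more charge at the transition state than at the reactant end of the path. In every 100 steps computed alike whose labelled atoms bear over 0.10 e more charge, signs aside, at the transition state, acetonitrile in the conductor-like model lowers the barrier in 62, raises it in 17 and leaves it about the same in 21: this step belongs to the 21 with about the same barrier; in SMD acetonitrile leaves this step's barrier about the same.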